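Which bonds change when this nitrone meets this nitrile, and how high is the barrier of the step?

Start with the drawing, and with what sits at each reacting atom: `CC[N+:6](=[CH2:1])[O-:4].Fc1cc(F)cc([C:3]#[N:2])c1>>CC[N:6]1[CH2:1][N:2]=[C:3](c2cc(F)cc(F)c2)[O:4]1`. As drawn, from left to right, this step is a 1,3-dipolar cycloaddition of a nitrone to a nitrile.

Take the nitrone `[CH2:1]=[N+:6]([O-:4])CC` and go along its three reacting atoms. C1 is a methylene end: it bears two hydrogens and has a double bond to N6. N6 stands in the middle of the three atoms, has a formal plus charge and bears the ethyl group. O4 is bonded to N6 alone and has the formal minus charge.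

Now the nitrile `[N:2]#[C:3]c1cc(F)cc(F)c1`. Its reacting atoms are the two atoms of the cyano group, joined by a triple bond. N2 is the terminal atom and bears no other group. C3 is attached to a benzene ring, and that ring has two fluorine atoms, each meta to the ring carbon that bears C3. Neither fluorine stands on a reacting atom.

The labels pair the ends of the two molecules: C1 meets N2, and O4 meets C3. C1-N2 forms, and O4-C3 forms, which makes two new single bonds. C1-N6 drops to a single bond, and N2-C3 drops from a triple bond to a double bond.

New in the product is a ring of five atoms, N6, C1, N2, C3 and O4, with no formal charge on any of them. The ethyl group stays on N6, C1 is now a ring methylene, and C3 bears the difluorophenyl ring.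

Barriers from the separated molecules, in electronic energy, in the gas phase, on geometries optimised at B3LYP-D3(BJ)/def2-SVP.

The barrier of this step: 6.9 kcal/mol at B3LYP-D3(BJ)/def2-SVP; 10.5 kcal/mol at ωB97M-V/def2-TZVP; the move, +3.6 kcal/mol.

Its class, 36 steps computed alike, has a median of +3.2 kcal/mol for that change, with eight of ten from +1.3 kcal/mol to +4.0 kcal/mol: this step lies inside that span.

The barrier at B3LYP-D3(BJ)/def2-SVP with the class's median added came within 1.9 kcal/mol of the barrier at ωB97M-V/def2-TZVP in eight of ten or more of these steps: allow for as much on a next step of the class.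

For this step the sum is 10.1 kcal/mol and the barrier at ωB97M-V/def2-TZVP 10.5 kcal/mol: 0.4 kcal/mol apart, within the allowance; taken as it is, the barrier at B3LYP-D3(BJ)/def2-SVP misses that at ωB97M-V/def2-TZVP by 3.6 kcal/mol; this step is itself among the 36 steps counted.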